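`CS[C:1](=[S:8])[O:6][CH2:5]/[CH:2]=[CH:4]/C#N`

Notes on one saddle point and the several numbers called its barrier.

Start with the drawing. C1 bears a methylthio group, carries S8 through a double bond and is joined to O6. O6 leads to the methylene carbon C5, and C5 to C2. C2 is double-bonded to C4, and C4 bears the cyano group. The step as drawn is `CS[C:1](=[S:8])[O:6][CH2:5]/[CH:2]=[CH:4]/C#N>>CS[C:1]([S:8][C@@H:4](C#N)[CH:2]=[CH2:5])=[O:6]`.

The step drawn here, read from left to right, is a [3,3] rearrangement of an O-allylic thiono compound to the S-allylic thiolo compound, drawn as one step.

Reading the two ends against each other, S8-C4 forms and O6-C5 breaks. C1-O6 rises to a double bond and S8-C1 drops to a single bond. C5-C2 rises to a double bond and C2-C4 drops to a single bond. At the saddle point the reacting atoms form a ring of six atoms, in a boat.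

What stays open: how high is the barrier, from where is it counted, how far does the number move with the level and the medium, and where does the step end?

For the convention, unless the sentence names something else, read every energy as electronic energy at ωB97M-V/def2-TZVP on geometries from B3LYP-D3(BJ)/def2-SVP in the gas phase and every barrier as measured from the reactant at its lowest located minimum. On that footing the calculation arrives at a barrier that comes to 35.2 kcal/mol above the reactant at its lowest located minimum, in electronic energy at ωB97M-V/def2-TZVP//B3LYP-D3(BJ)/def2-SVP in the gas phase.

The minimum at the reactant end of the path is a starting point of its own. Counting from there, the climb comes out as a barrier that comes to 35.2 kcal/mol above the minimum at the reactant end of the path, in electronic energy at ωB97M-V/def2-TZVP//B3LYP-D3(BJ)/def2-SVP in the gas phase.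

Next, the same geometries at other levels: the barrier in electronic energy above the reactant at its lowest located minimum in the gas phase, always with the saddle point and the minima on both sides as optimised at B3LYP-D3(BJ)/def2-SVP, comes to 28.5 kcal/mol at B3LYP-D3(BJ)/def2-SVP, 30.4 kcal/mol at B3LYP/6-31G(d), 35.1 kcal/mol at M06-2X/6-311+G(d,p) and 35.2 kcal/mol at ωB97M-V/def2-TZVP. Now each shift against the level of the geometries. Going from B3LYP-D3(BJ)/def2-SVP to B3LYP/6-31G(d)//B3LYP-D3(BJ)/def2-SVP, in electronic energy in the gas phase, raises the barrier, counted from the reactant at its lowest located minimum, by 1.9 kcal/mol. Going from B3LYP-D3(BJ)/def2-SVP to M06-2X/6-311+G(d,p)//B3LYP-D3(BJ)/def2-SVP, in electronic energy in the gas phase, raises the barrier, counted from the reactant at its lowest located minimum, by 6.6 kcal/mol.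

The continuum media come last. For the first solvent, going from the gas phase to a conductor-like polarizable continuum model of acetonitrile at B3LYP-D3(BJ)/def2-SVP, in electronic energy, moves the barrier, counted from the reactant at its lowest located minimum, by 0.7 kcal/mol: the two values count as about the same, and going from the gas phase to the SMD (solvation model based on density) continuum model of acetonitrile at B3LYP-D3(BJ)/def2-SVP, in electronic energy, moves the barrier, counted from the reactant at its lowest located minimum, by 0.7 kcal/mol: the two values count as about the same. For the second solvent, going from the gas phase to a conductor-like polarizable continuum model of toluene at B3LYP-D3(BJ)/def2-SVP, in electronic energy, moves the barrier, counted from the reactant at its lowest located minimum, by 0.4 kcal/mol: the two values count as about the same, and going from the gas phase to the SMD (solvation model based on density) continuum model of toluene at B3LYP-D3(BJ)/def2-SVP, in electronic energy, moves the barrier, counted from the reactant at its lowest located minimum, by 0.1 kcal/mol: the two values count as about the same.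

Where does the step lead?

The step has a reaction energy that comes to -4.2 kcal/mol between the minima at the two ends of the path, in electronic energy at B3LYP-D3(BJ)/def2-SVP in the gas phase.

It also has a reaction energy that comes to -6.7 kcal/mol between the minima at the two ends of the path, in electronic energy at ωB97M-V/def2-TZVP//B3LYP-D3(BJ)/def2-SVP in the gas phase.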